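The reactant `c1cncc([C@@H:7]2[CH:4]=[CH:1][CH:2]=[CH:5]2)c1` is a five-membered carbon ring. One ring atom, C7, is saturated, and it carries both the hydrogen H7 and a pyridyl group. On either side of C7 stand C4 and C5, each the end of a double bond as drawn, and C1 and C2 close the ring between them. The nitrogen of the pyridyl ring is not bonded to any of the named atoms.

What has to happen to reach the product `c1cncc([C:7]2=[CH:4][CH:1]=[CH:2][CH2:5]2)c1`? H7-C7 breaks and H7-C5 forms. In the drawn structures C7-C4 rises to a double bond and C4-C1 drops to a single bond. Likewise C1-C2 rises to a double bond and C2-C5 drops to a single bond. The saturated ring atom of the product is C5, and the pyridyl group now stands on a doubly bonded carbon.

What would one expect from these structures alone? The forecaster pictured H7 bridging C7 and C5 while a cyclic set of six electrons shifts around the ring. It reasoned that loss of the old bond and making of the new one are two sides of one hydrogen transfer, so that neither should come ahead of the other. The forecaster judged that the saddle point would be central, with the hydrogen roughly midway. The path was expected to run smoothly in one stage. The forecaster thought that the pyridyl group should stabilise C7 as that carbon becomes conjugated, and that this should lower the barrier somewhat relative to a ring without it.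

Two conventions are needed to follow the path. For the bonds, bond orders are Wiberg bond orders in the IAO basis. For the heights, energies are given in electronic energy at B3LYP-D3(BJ)/def2-SVP in the gas phase, unless something else is named, and a barrier is counted from the minimum at the reactant end of the path.

Where does H7 stand near the reactant end? In the calculation, at 6% of the stretch of the path in which the bonds change the electronic energy at B3LYP-D3(BJ)/def2-SVP in the gas phase is 9.5 kcal/mol above the minimum at the reactant end of the path, with H7-C5 at 1.89 Å (bond order 0.04), H7-C7 at 1.13 Å (0.82).

How high is the top? The path passes over a barrier of 23.5 kcal/mol in electronic energy above the minimum at the reactant end of the path at B3LYP-D3(BJ)/def2-SVP in the gas phase. A single-point energy on the same geometries yields a barrier of 24.6 kcal/mol in electronic energy above the minimum at the reactant end of the path at ωB97M-V/def2-TZVP//B3LYP-D3(BJ)/def2-SVP in the gas phase. On the height: the blind forecast of 24.0 kcal/mol for the barrier in electronic energy above the minimum at the reactant end of the path at B3LYP-D3(BJ)/def2-SVP in the gas phase came out 0.5 kcal/mol too high, which counts as a hit.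

Where along the path does that top lie? The transition state comes at 51% of the stretch of the path in which the bonds change. The blind forecast that the transition state would be central holds: judged by how far the bond changes have come, the transition state is central.

The next thing to look at is H7 on the product side of the top, with its distances to C5 and C7. There, at 72% of the stretch of the path in which the bonds change the electronic energy at B3LYP-D3(BJ)/def2-SVP in the gas phase is 16.1 kcal/mol above the minimum at the reactant end of the path, with H7-C5 at 1.18 Å (bond order 0.70), H7-C7 at 1.54 Å (0.17).

Does the path show any pause on the way? As for its shape, the blind forecast that the path would run in one stage holds: along the path the bonds change in one stage.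

What remains is the sequence of the two bonds to H7. The computed bond orders show that H7-C7 reaches half of its change at 51% of the stretch of the path in which the bonds change, and that H7-C5 reaches half of its change at 54% of that stretch. The blind forecast that the two bonds would change together along the path is left without a verdict here.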